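`C/[CH:1]=[C:3](N)\[C:9](C)=[C:4](/N)O`

Exam question: what barrier and what reaction energy does this step have at each of four levels of theory applied to one set of optimised structures, and what shift separates each level from the level of those structures?

The ring in which the bonds change holds four atoms at the saddle point, C1, C3, C9 and C4, and the reaction as drawn is `C/[CH:1]=[C:3](N)\[C:9](C)=[C:4](/N)O>>C[C@@H:1]1[C@:4](N)(O)[C:9](C)=[C:3]1N`. The reactant is an open chain of these four carbons in the order C1, C3, C9, C4, with double bonds at both ends of the chain. C1 carries a methyl group, C3 an amino group, C9 a methyl group, and C4 an amino group and a hydroxyl group. The two ends of this chain are joined in the product, so a new bond, C4-C1, closes the ring. C4-C9 drops to a single bond. C3-C1 also drops to a single bond. C3-C9 rises to a double bond. The product as drawn is a four-membered carbon ring that keeps every substituent on its original carbon.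

The saddle point and the minima on both sides were optimised at B3LYP-D3(BJ)/def2-SVP, and every other level here is a single point on those structures. How high is the barrier at the level of the optimisation? What shift does each other level bring? What reaction energy stands beside each barrier?

For all that comes now, energies are given in electronic energy at B3LYP-D3(BJ)/def2-SVP in the gas phase, unless something else is named, and a barrier is counted from the minimum at the reactant end of the path. The calculation places the step at a 39.8 kcal/mol barrier in electronic energy above the minimum at the reactant end of the path at B3LYP-D3(BJ)/def2-SVP in the gas phase. Beside this barrier stands a reaction energy of 11.7 kcal/mol in electronic energy between the minima at the two ends of the path at B3LYP-D3(BJ)/def2-SVP in the gas phase.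

The next level to take has the same functional and basis set and lacks the dispersion term. Here the step has a 39.8 kcal/mol barrier in electronic energy above the minimum at the reactant end of the path at B3LYP/def2-SVP//B3LYP-D3(BJ)/def2-SVP in the gas phase. At B3LYP-D3(BJ)/def2-SVP, in electronic energy, the D3(BJ) dispersion term moves the barrier, counted from the minimum at the reactant end of the path, by 0.0 kcal/mol, which counts as about the same. The same pair of minima then gives a reaction energy of 10.8 kcal/mol in electronic energy between the minima at the two ends of the path at B3LYP/def2-SVP//B3LYP-D3(BJ)/def2-SVP in the gas phase.

The two levels left differ from the level of the optimisation in both functional and basis set. What does M06-2X/def2-TZVP give for the same structures? The step has a 44.5 kcal/mol barrier in electronic energy above the minimum at the reactant end of the path at M06-2X/def2-TZVP//B3LYP-D3(BJ)/def2-SVP in the gas phase. Put as a shift, in electronic energy in the gas phase, the change from B3LYP-D3(BJ)/def2-SVP to M06-2X/def2-TZVP//B3LYP-D3(BJ)/def2-SVP raises the barrier, counted from the minimum at the reactant end of the path, by 4.6 kcal/mol. Its energy between the two ends is a reaction energy of 10.1 kcal/mol in electronic energy between the minima at the two ends of the path at M06-2X/def2-TZVP//B3LYP-D3(BJ)/def2-SVP in the gas phase.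

The final single point on these structures gives the step a 42.4 kcal/mol barrier in electronic energy above the minimum at the reactant end of the path at ωB97M-V/def2-TZVP//B3LYP-D3(BJ)/def2-SVP in the gas phase. As a shift, in electronic energy in the gas phase, the change from B3LYP-D3(BJ)/def2-SVP to ωB97M-V/def2-TZVP//B3LYP-D3(BJ)/def2-SVP raises the barrier, counted from the minimum at the reactant end of the path, by 2.6 kcal/mol. The two ends of the path are separated by a reaction energy of 7.7 kcal/mol in electronic energy between the minima at the two ends of the path at ωB97M-V/def2-TZVP//B3LYP-D3(BJ)/def2-SVP in the gas phase.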